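Student: How high is the barrier for closing `O/[CH:3]=[CH:1]\[N:9]=[N:2]\O` to the four-membered ring `OC1C=NN1O`, and what does the saddle point look like?

Let us begin as somebody does who sees the drawn structures and nothing else. The forecaster pictured a ring closure in which the two ends of the conjugated chain turn toward each other and join. Read off the drawing, that is what has to happen. C3 carries a hydroxy group and stands at one end of the chain, and N2 carries the other hydroxy group and stands at the other end. C3-N2 forms, and nothing in the molecule has to be cut for it. C3-C1 drops to a single bond, C1-N9 rises to a double bond, and N2-N9 drops to a single bond. The product is a ring of four atoms, with two nitrogen atoms side by side.

From there the forecaster reasoned toward a barrier. It reasoned that a small ring with neighbouring nitrogen atoms should be costly to make, and that the open chain would give up its conjugation on closing. It also mistook C3 for the nucleophilic end and N2 for the electrophilic end, though in this azoalkene the hydroxy-bearing C3 is the electrophilic one, and it thought that this supposed polarity should take something off the cost. The forecaster judged that the closed ring would lie above the open chain in energy, and it inferred that the saddle point should be late and ring-like. For the distance between the two ends, the forecaster argued from what such closures would usually show, and it expected a carbon-nitrogen pair in a late structure to stand somewhat closer than that.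

Now to the calculation, geometry before energy. The reacting atoms form a ring of four atoms at the saddle point, and the optimised structure has C3-N2 at 2.04 Å at the transition state. The forecast of 1.95 Å for C3-N2 is 0.09 Å shorter than the calculated value and counts as a hit. For reference, the finished ring has C3-N2 at 1.54 Å at the product end of the path.

The next question is how far the bonds have come. A word on definitions: charges are IAO charges and bond orders are Wiberg bond orders in the IAO basis, at B3LYP-D3(BJ)/def2-SVP. The new bond shows a bond order of 0.50 for C3-N2 at the transition state, and C3-N2 stands at 51% of its change in bond order. Around the ring the calculation finds a bond order of 1.20 for C3-C1, a bond order of 1.58 for C1-N9 and a bond order of 1.30 for N2-N9. As for the course of the path, the path has a single stage. On the place of the saddle point along it: the blind forecast that the transition state would be late does not hold: the saddle point is central.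

That leaves the energies. The convention: what follows is electronic energy at ωB97M-V/def2-TZVP on geometries from B3LYP-D3(BJ)/def2-SVP in the gas phase wherever nothing else is named, with each barrier counted from the minimum at the reactant end of the path. Between open chain and ring there is a 24.2 kcal/mol reaction energy in electronic energy between the minima at the two ends of the path at ωB97M-V/def2-TZVP//B3LYP-D3(BJ)/def2-SVP in the gas phase. The closure itself comes out with a 47.7 kcal/mol barrier in electronic energy above the minimum at the reactant end of the path at ωB97M-V/def2-TZVP//B3LYP-D3(BJ)/def2-SVP in the gas phase. Set against that number, the blind forecast of 43.0 kcal/mol for the barrier in electronic energy above the minimum at the reactant end of the path at ωB97M-V/def2-TZVP//B3LYP-D3(BJ)/def2-SVP in the gas phase lies 4.7 kcal/mol under the calculated value.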